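The reactant `[CH:4]1=[C:3](c2cccnc2)[CH2:8]O[CH2:7]1` is a five-membered ring built from four carbons and one oxygen. A pyridyl group sits on C3, and C3 carries the ring's double bond to C4. C7 and C8 flank the ring oxygen, and each of them bears two hydrogens, one of which leaves: H7 on C7 and H8 on C8. H8 and H7 thus start on two different carbons of the ring, with the oxygen between those carbons. C8 is bonded to C3, so the carbon that gives up H8 stands next to the carbon with the pyridyl group. C7 is bonded to C4, which bears a hydrogen and no other group. H8-H7 forms, and H8-C8 and C7-H7 break. C3-C4 drops to a single bond, while C8-C3 and C4-C7 gain double-bond character. The ring oxygen stays bonded to C7 and C8 in the drawn product. The ring of the product `c1cncc(-[c:3]2[cH:4][cH:7]o[cH:8]2)c1` is a furan with the pyridyl group on C3, and the two hydrogens leave as one molecule. The pyridyl ring appears unchanged on both sides of the arrow.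

The step drawn here, read from left to right, is a loss of dihydrogen from a five-membered ring (a 1,4-elimination across the ring).

From these structures one would expect a single cyclic transition state with no intermediate. The forecaster pictured H7, C7, C4, C3, C8 and H8 as one cyclic array, and it reasoned that the path should run in one stage. The forecaster reasoned that two carbon-hydrogen bonds would have to be largely broken before the new hydrogen-hydrogen bond was well formed. It thought that the two hydrogens would have to bend toward each other across the ring. It expected little specific lowering from the pyridyl group on C3, since that group should stabilize both ends of the path similarly. The forecaster thought the ring nearly symmetric about the oxygen, with C7 and C8 each bonded to oxygen and each allylic to the double bond. It expected the pyridyl group to add a small asymmetry. The forecaster argued that the cyclic process should keep both carbon-hydrogen cleavages in step with the formation of the hydrogen-hydrogen bond. It judged that the carbon-hydrogen bonds would be stretched while the hydrogen-hydrogen distance would already be short, so the transition state should lie roughly midway along the path.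

The path itself can now be followed. Barriers are counted from the minimum at the reactant end of the path; unless something else is named they are given in electronic energy, in the gas phase, at B3LYP-D3(BJ)/def2-SVP. By bond order is meant the Wiberg bond order in the IAO basis. Three bonds are worth reading at each point: H8-H7, H8-C8 and C7-H7. How far apart do H8 and H7 stand near the start of the stretch, and how firmly are they held by C8 and C7? 1% into the stretch of the path in which the bonds change, the electronic energy at B3LYP-D3(BJ)/def2-SVP in the gas phase stands at 22.1 kcal/mol above the minimum at the reactant end of the path; H8-H7 is 1.67 Å long (bond order 0.04), H8-C8 is 1.16 Å long (0.87), C7-H7 is 1.17 Å long (0.87).

The next thing to look at is the top of the climb. Where along the stretch does it come? The transition state lies at 38% of the stretch of the path in which the bonds change. As for its place, the blind forecast that the transition state would be central holds: judged by how far the bond changes have come, the transition state is central. Its height is the next question. The calculation finds a barrier of 51.4 kcal/mol in electronic energy above the minimum at the reactant end of the path at B3LYP-D3(BJ)/def2-SVP in the gas phase. The second level gives a barrier of 54.1 kcal/mol in electronic energy above the minimum at the reactant end of the path at ωB97M-V/def2-TZVP//B3LYP-D3(BJ)/def2-SVP in the gas phase. For the height, the blind forecast of 50.0 kcal/mol for the barrier in electronic energy above the minimum at the reactant end of the path at B3LYP-D3(BJ)/def2-SVP in the gas phase lies 1.4 kcal/mol under the calculated value and counts as a hit.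

Turn now to the three bonds themselves. How do their changes line up along the stretch? C7-H7 is half changed at 37% of the stretch of the path in which the bonds change, and H8-C8 is half changed at 38% of that stretch. H8-H7 is half changed at 42% of that stretch. Do the two bonds to carbon keep pace at the saddle point? At the transition state, C7-H7 and H8-C8 are about equally far along. Along the path C7-H7 and H8-C8 change together. On the timing, the blind forecast that the two bonds would change together along the path is left without a verdict here. The shape of the profile is the remaining matter. The forecast that the path would run in one stage holds: the path has a single stage.

What is left of H8-C8 and C7-H7 on the way down, and what has become of H8-H7? 72% into the stretch of the path in which the bonds change, the electronic energy at B3LYP-D3(BJ)/def2-SVP in the gas phase stands at 36.4 kcal/mol above the minimum at the reactant end of the path; H8-H7 is 0.79 Å long (bond order 0.84), H8-C8 is 1.86 Å long (0.11), C7-H7 is 1.88 Å long (0.11). At 72% of that stretch the path is not yet at its end: the energy there lies 23.9 kcal/mol above the minimum at the product end of the path. The calculation gives a 12.5 kcal/mol reaction energy in electronic energy between the minima at the two ends of the path at B3LYP-D3(BJ)/def2-SVP in the gas phase.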